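Faced with `C=C[CH:9]=[CH2:4].[H]/N=[N:5]\[NH:7]C>>[H]/N=[N:5]\[CH2:4][CH:9](C=C)[NH:7]C`, the forecaster thought of a four-center exchange in which a sigma bond and a pi bond would trade partners. The drawing itself gives the frame for that thought. One molecule is a chain of four carbons with two double bonds. The other is a chain of three nitrogens capped by a methyl group. In that chain N7 carries the methyl group and is singly bonded to N5, and N5 is doubly bonded to the outer nitrogen, which bears a hydrogen. C4 is a terminal carbon of the diene, and C9 is its neighbour on the inner side. The step forms N7-C9 and N5-C4 and breaks N7-N5, and C9-C4 drops to a single bond. The second double bond stays on C9 as a vinyl group.

The forecaster reasoned that an exchange with all four atoms interacting suprafacially would be electronically disfavored, and it expected a raised barrier from that. It also thought that the weak nitrogen-nitrogen bond would temper the barrier, and that the methylamino nitrogen would help as a good nucleophile toward C9. The forecaster pictured the nitrogen-nitrogen bond being severed in the same motion that would attach both nitrogens to carbon. The forecaster reasoned that much bond reorganization would have to happen on the way to the product geometry, and it concluded that the transition state would be late. The cleavage of a true sigma bond was thought to be part of that burden. It expected N5-C4 to be drawn in close at the transition state, and it expected N7-N5 to be clearly stretched, with the outer nitrogen fragment pushed out as a leaving group.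

Turning to the computed structures, partner A is `C=C[CH:9]=[CH2:4]`, which bears C4 and C9, and partner B is `[H]/N=[N:5]\[NH:7]C`, which bears N5 and N7. The path has a single stage. The search for the saddle point ends at a structure with a single imaginary frequency of 541i cm-1. At this saddle point C4, C9, N7 and N5 form a ring of four atoms.

The height of the climb comes next, and with it the cost of reshaping each molecule. For that height one convention applies: unless something else is named, an energy here is an electronic energy at ωB97M-V/def2-TZVP on geometries from B3LYP-D3(BJ)/def2-SVP in the gas phase, and a barrier is counted from the separated molecules. Split by partner, the picture starts from the geometry level, where the electronic distortion energy of partner B at B3LYP-D3(BJ)/def2-SVP in the gas phase, 27.8 kcal/mol, is larger than that of partner A, 21.1 kcal/mol. The 21.1 kcal/mol of electronic energy to distort partner A, the 27.8 kcal/mol of electronic energy to distort partner B and the electronic interaction energy of 12.9 kcal/mol between them add up to the barrier of 61.8 kcal/mol in electronic energy above the separated molecules at B3LYP-D3(BJ)/def2-SVP in the gas phase. On the convention stated above, the calculation arrives at a 66.5 kcal/mol barrier in electronic energy above the separated molecules at ωB97M-V/def2-TZVP//B3LYP-D3(BJ)/def2-SVP in the gas phase. The blind forecast of 38.0 kcal/mol for the barrier in electronic energy above the separated molecules at ωB97M-V/def2-TZVP//B3LYP-D3(BJ)/def2-SVP in the gas phase came out 28.5 kcal/mol too low.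

Three bonds are in play, and each can be followed by its length along the path. For the bond joining the azo end to the terminal carbon, the yardstick is N5-C4 measuring 1.46 Å at the product end of the path, and the saddle point has N5-C4 measuring 2.21 Å at the transition state. The forecast of 2.05 Å for N5-C4 came out 0.16 Å too short. The bond that breaks starts from N7-N5 measuring 1.33 Å at the reactant end of the path and reaches N7-N5 measuring 1.59 Å at the transition state. The forecast of 1.85 Å for N7-N5 came out 0.26 Å too long. The remaining bond shows N7-C9 measuring 1.69 Å, set against N7-C9 measuring 1.47 Å at the product end of the path.

Bond orders give a second measure of the same atoms. Bond orders are Wiberg bond orders in the IAO basis and charges are IAO charges, at B3LYP-D3(BJ)/def2-SVP. The optimised saddle point carries an N7-C9 bond order of 0.66 at the transition state, an N5-C4 bond order of 0.38 and an N7-N5 bond order of 0.82. The carbon pair of the reacting double bond shows a C9-C4 bond order of 1.18. Across the ring, partner A has taken up 0.09 e of charge at the transition state, and partner B has given up 0.09 e of charge at the transition state. The motion through the saddle point can be divided among the three bonds as well: N7-C9 makes up 63% of the stretching of the three forming and breaking bonds in the imaginary mode, while N5-C4 makes up 19% of the stretching of the three forming and breaking bonds in the imaginary mode and N7-N5 makes up 19% of the stretching of the three forming and breaking bonds in the imaginary mode.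

How far each bond has come can be read on one scale. In the calculation, N7-C9 has covered 66% of the way to its product bond order at the transition state, N5-C4 has covered 37% of the way to its product bond order, and N7-N5 has covered 34% of the way to its product bond order. At the transition state, N7-C9 is further along than N5-C4, and at the transition state, N7-C9 is further along than N7-N5. The three forming and breaking bonds have made 46% of their change in bond order on average at the transition state. The blind forecast that the transition state would be late does not hold: this is a central transition state.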